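Notes to self on this step, starting with what the forecaster had in hand: the structures, the bonds that change, the level and the medium. It had none of the calculation's numbers.

The step as drawn: `C1COC([C:8]#[C:9][CH2:6][S:1][CH:3]=[CH2:2])O1>>C1COC([C:8]([CH2:2][CH:3]=[S:1])=[C:9]=[CH2:6])O1`.

As drawn, from left to right, this step is a propargyl Claisen-type [3,3]-sigmatropic rearrangement to an allene.

Reading the left side along the chain: C2 is the terminal vinyl carbon and is bonded to C3, and C3 carries S1. S1 is tied to the methylene carbon C6, and C6 to the alkyne carbon C9. C9 is triple-bonded to C8, and C8 bears the five-membered ring with its two oxygens. Comparing the two sides, C2-C8 forms and S1-C6 breaks. C3-S1 rises to a double bond, C6-C9 rises to a double bond and C2-C3 drops to a single bond. C9-C8 is drawn triple on the left and double on the right, and the allene on the right runs over C8, C9 and C6.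

Now the forecast. The forecaster reasoned that the barrier would come from the cost of bringing the vinyl and alkyne ends together and of partly breaking the carbon-sulfur bond. It reasoned that the growing allene and carbon-sulfur double bond would pay some of that back. It thought that polarizable sulfur would help the transition state. The forecaster thought the saturated ring at C8 would push the barrier up slightly. The forecaster judged that the new carbon-sulfur double bond would be a poor one and that the allene would carry a cost, so the transition state should sit near the middle of the path. For the lengths, the forecaster reasoned that C8 would have to bend out of its linear alkyne, which should keep C2-C8 long at the transition state. It assumed that S1-C6 would start out long and would stay long there.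

On to the energies. For reference, unless something else is named, an energy here is an electronic energy at ωB97X-D/def2-SVP on geometries from B3LYP-D3(BJ)/def2-SVP in the gas phase and a barrier is counted from the minimum at the reactant end of the path.

How high is the climb? The calculation gives a barrier that comes to 25.2 kcal/mol in electronic energy above the minimum at the reactant end of the path at ωB97X-D/def2-SVP//B3LYP-D3(BJ)/def2-SVP in the gas phase. The blind forecast of 31.0 kcal/mol for the barrier in electronic energy above the minimum at the reactant end of the path at ωB97X-D/def2-SVP//B3LYP-D3(BJ)/def2-SVP in the gas phase turned out 5.8 kcal/mol too high.

What kind of path is it? The path has a single stage. The saddle point has a single imaginary frequency of 401i cm-1. Of the stretching of the two forming and breaking bonds in the imaginary mode, C2-C8 makes up 70%.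

Next, the distances, taking the breaking bond up front. The left end of the step has S1-C6 at 1.85 Å at the reactant end of the path, and the optimised saddle point has S1-C6 at 2.25 Å at the transition state. The forecast of 2.40 Å for S1-C6 turned out 0.15 Å too long, which counts as a hit.

The forming bond ends up with C2-C8 at 1.52 Å at the product end of the path, and the saddle point has C2-C8 at 2.09 Å at the transition state. The forecast of 2.25 Å for C2-C8 turned out 0.16 Å too long.

Bond orders and charges need a definition for later reading: by bond order is meant the Wiberg bond order in the IAO basis, by charge the IAO charge, at B3LYP-D3(BJ)/def2-SVP.

How far have the bonds come? The saddle point carries C2-C8 with a bond order of 0.39 at the transition state beside S1-C6 with a bond order of 0.52. Around the ring the same structure has C3-S1 with a bond order of 1.38, C6-C9 with a bond order of 1.43 and C2-C3 with a bond order of 1.52. The old alkyne link stands at C9-C8 with a bond order of 2.33. The sulfur end has S1 with a charge of 0.16 e at the reactant end of the path, then S1 with a charge of 0.00 e at the transition state. C2-C8 has covered 39% of the way to its product bond order, and S1-C6 has covered 46% of the way to its product bond order. The two forming and breaking bonds have made 43% of their change in bond order on average. The blind forecast that the transition state would be central holds: the transition state is central.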